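Begin with the drawing alone: in `CO[C:1](=O)[C@:6]1(C)[CH:4]=[CH:5][CH:8]=[C:2]1OC(C)C` the ring carbon C6 carries a methyl group and the ester group, attached through its carbon C1, and its ring neighbour C2 carries an isopropoxy group. The ring double bonds are C5-C4 and C2-C8. The step as drawn: `CO[C:1](=O)[C@:6]1(C)[CH:4]=[CH:5][CH:8]=[C:2]1OC(C)C>>CO[C:1](=O)[C@:2]1(OC(C)C)[C:6](C)=[CH:4][CH:5]=[CH:8]1`. C1-C6 breaks and C1-C2 forms, so the ester group ends up on the same carbon as the isopropoxy group. C6-C4 rises to a double bond, C8-C5 rises to a double bond, C2-C8 drops to a single bond and C5-C4 drops to a single bond. As drawn, from left to right, this step is a [1,5]-sigmatropic shift of an acyl group around a cyclopentadiene ring.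

The forecaster reasoned that one reorganisation of the ring pi system would carry both bond changes, so it expected a single event through one transition state, with no intermediate. It argued that the carbonyl carbon would bridge both ring ends symmetrically, and it expected the breaking and the making to go in step. The forecaster judged that the product would lose the conjugation of its alkoxy group, so the drive should be weak and the transition state should lie roughly midway. The forecaster thought that overlap of the carbonyl with both ring ends would make the ester group an easy migrator. It concluded that the barrier should come from weighing that ease against the weak drive.

Now for numbers. What follows is electronic energy at B3LYP-D3(BJ)/def2-SVP in the gas phase wherever nothing else is named, with each barrier counted from the minimum at the reactant end of the path. The bond orders are of Wiberg's kind, in the IAO basis and the charges are IAO charges.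

What is C1 doing at the midpoint: is it still attached to C6 alone, or already bonded to both C6 and C2? At 50% of the stretch of the path in which the bonds change the electronic energy at B3LYP-D3(BJ)/def2-SVP in the gas phase is 33.4 kcal/mol above the minimum at the reactant end of the path, with C1-C2 at 1.96 Å (bond order 0.35), C1-C6 at 1.93 Å (0.45).

And is the saddle point really there, or somewhere else along the stretch? The transition state comes at 54% of the stretch of the path in which the bonds change. The place of the saddle point: the blind forecast that the transition state would be central holds: judged by how far the bond changes have come, the transition state is central.

How high must the atoms go to reach it? The climb comes out as a barrier in electronic energy above the minimum at the reactant end of the path at B3LYP-D3(BJ)/def2-SVP in the gas phase that comes to 33.8 kcal/mol. Beside it stands a barrier in electronic energy above the minimum at the reactant end of the path at ωB97M-V/def2-TZVP//B3LYP-D3(BJ)/def2-SVP in the gas phase that comes to 36.0 kcal/mol. On height, the blind forecast of 24.0 kcal/mol for the barrier in electronic energy above the minimum at the reactant end of the path at B3LYP-D3(BJ)/def2-SVP in the gas phase lies 9.8 kcal/mol under the calculated value.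

Do C1-C2 and C1-C6 really change together? C1-C2 reaches half of its change at 57% of the stretch of the path in which the bonds change. C1-C6 reaches half of its change at 49% of that stretch. The blind forecast that the two bonds would change together along the path has the numbers leaning against it: they put the breaking of C1-C6 ahead of the forming of C1-C2, though not by enough on every measure for a firm call.

Is a second stage hiding somewhere along the way? The forecast that the path would run in one stage holds: along the path the bonds change in one stage.

What remains of C1-C6 towards the far side of the barrier, and how firm is C1-C2 there? At 97% of the stretch of the path in which the bonds change the electronic energy at B3LYP-D3(BJ)/def2-SVP in the gas phase is 17.6 kcal/mol above the minimum at the reactant end of the path, with C1-C2 at 1.60 Å (bond order 0.83), C1-C6 at 2.25 Å (0.06). The point at 97% of that stretch is not the path's end: its energy stands 7.5 kcal/mol above the minimum at the product end of the path. The whole step carries a 10.1 kcal/mol reaction energy in electronic energy between the minima at the two ends of the path at B3LYP-D3(BJ)/def2-SVP in the gas phase.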